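In `COc1ccc(cc1)[C@H]1NC(=S)N([C:5](=[O:2])[O:6][C:3]([CH3:8])(C)C)C(=C1)C>>O(c1ccc([C@@H]2C=C(N([C:5](=[O:6])[OH:2])C(N2)=S)C)cc1)C.C[C:3](C)=[CH2:8]`, the ring nitrogen bears C5, and C5 carries O2 as its carbonyl oxygen and O6 as the link to C3. C3 holds two unlabelled methyl groups and C8, a third methyl carbon, and H8 is one of the hydrogens on C8. The ring has six atoms. Next to the nitrogen that bears C5 stand a carbon double-bonded to sulfur and an alkene carbon with a methyl group.

Which bonds change between the two sides? O2-H8 forms, while O6-C3 and C8-H8 break. C5-O2 turns into a single bond, C5-O6 becomes a double bond, and C3-C8 becomes a double bond. One product keeps the ring, with C5 carrying O2 and O6, and H8 on O2; the other holds C3 and C8 as an alkene. The drawing shows a loss of isobutene from a tert-butyl carbamate.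

How long are the two breaking bonds in the reactant? The optimised structure shows O6-C3 measuring 1.47 Å at the reactant end of the path and C8-H8 at 1.09 Å in the path's first minimum.

Where does H8 stand between C8 and O2 at the transition state, and how far apart are O6 and C3 there? The saddle point shows an O2-H8 separation of 1.45 Å and O6-C3 at 2.36 Å and C8-H8 at 1.23 Å. The product carries O2-H8 measuring 0.98 Å at the product end.

What bonding do these atoms share at the transition state? Throughout, GFN2-xTB supplied the bond orders, of Wiberg's kind. For the three drawn bonds, the calculation yields O6-C3 with a bond order of 0.11 at the saddle, C8-H8 with a bond order of 0.56 and O2-H8 with a bond order of 0.24.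

And the three bonds between heavy atoms whose order changes? This structure carries C5-O2 with a bond order of 1.44, C5-O6 with a bond order of 1.58 and C3-C8 with a bond order of 1.38.

How high is the climb to this structure? Both geometries and energies were taken from OrbMol v2, which is a neural network potential. The potential approximates ωB97M-V with def2-TZVPD. Each electronic energy holds a correction from a small network taught on related steps at the potential's target DFT level. For the energies, gas-phase free energy (1 atm, 298 K, low modes after Grimme) is meant, counted from the path's first minimum. The computed step has a barrier of 33.6 kcal/mol. The path started from a single initial conformer.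

What is the balance between the reactant and the two products? The step comes with a 9.8 kcal/mol reaction energy between the two end minima, with the products together as one complex. Thermal terms come from the uncorrected potential.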